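Groups at the reacting atoms in `CS[C:3](=[S:8])[O:7][CH2:5][CH2:6]CC#N>>CS[C:3]([SH:8])=[O:7].N#CC[CH:6]=[CH2:5]`: C3 carries a methylthio group, the doubly bonded sulfur S8 and the singly bonded oxygen O7; O7 is tied to the methylene carbon C5, and the next carbon along, C6, carries H6 and a cyanomethyl group.

The step drawn here, read from left to right, is a Chugaev elimination.

The left side is one molecule, the xanthate ester `CS[C:3](=[S:8])[O:7][CH2:5][CH2:6]CC#N`, whose oxygen bears a cyanopropyl chain. The right side is two molecules. One is `CS[C:3](=[O:7])[SH:8]`, where C3 bears the methylthio group, the carbonyl oxygen O7 and a thiol group made of S8 and the former H6. The other is the terminal alkene `[CH2:5]=[CH:6]CC#N`, with C5 as its methylene end and the cyanomethyl group on C6. One new bond appears, H6-S8, as H6 passes from C6 to S8. Two bonds are lost: H6-C6 and C5-O7. C6-C5 rises to a double bond, O7-C3 rises to a double bond, and C3-S8 drops to a single bond. At the transition state, S8, C3, O7, C5, C6 and H6 form a ring of six atoms.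

The comparison is of electronic energies in the gas phase; a reaction energy is the difference between the separate, relaxed molecules of the two sides; one set of geometries, optimised at B3LYP-D3(BJ)/def2-SVP, serves both levels.

This step's reaction energy reads 16.0 kcal/mol at B3LYP-D3(BJ)/def2-SVP and 10.1 kcal/mol at B3LYP-D3(BJ)/def2-TZVP; the shift is -5.9 kcal/mol.

Among the 148 steps counted for this class, shifts run from -7.3 kcal/mol to -5.0 kcal/mol in eight cases of ten, with a median of -5.9 kcal/mol; this step, one of those counted, lies inside that span.

As to a further step of the class, take 5.9 kcal/mol off the value at B3LYP-D3(BJ)/def2-SVP, and the result estimates its reaction energy at B3LYP-D3(BJ)/def2-TZVP, with a margin of 1.4 kcal/mol (how far the span above reaches from its median); the margin tells how well the one level can stand in for the other in this class, not how accurate either is.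

On this step 16.0 kcal/mol less 5.9 kcal/mol gives 10.1 kcal/mol, which is the value computed at B3LYP-D3(BJ)/def2-TZVP to the tenth.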